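A: Start with what the forecaster could see. It had the open chain `C=[C:6]=[CH:4][C:3](O)=[N+:5]=[C-:8]C`, the ring `C=[C:6]1[C:8](C)=[N:5][C:3](O)=[CH:4]1`, the list of bonds that change, and the method. It had no energy, no length and no bond order from the calculation.

B: What can anyone read off the drawings?

A: C8 bears a methyl group and a formal negative charge, and N5 next to it is formally positive. C3 carries the hydroxy group and is joined to C4. C6 is the middle carbon of the cumulated double bonds. C8-C6 forms, and the product is a ring of five atoms with a methylene group outside it on C6.

B: How did the forecaster argue from there?

A: The forecaster reasoned that C8 would be a strong nucleophile. It thought that the methyl group would add some electron density there. The forecaster judged that C6 should take up such an attack readily. In the forecaster's view the hydroxy group would support the nitrogen as the ring closes. The forecaster assumed that the short chain would keep the two reacting carbons near each other. It reasoned that a closure of this type should release energy and would pass an early transition state with the new bond still long. A small climb was expected to go with that.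

B: Then the geometry. Where does the new bond stand at the saddle point?

A: The reacting atoms form a ring of five atoms there, and the optimised structure has a C8-C6 distance of 2.61 Å at the transition state. On that length, the forecast of 2.25 Å for C8-C6 is 0.36 Å shorter than the calculated value. In the ring the same contact ends as a C8-C6 distance of 1.50 Å at the product end of the path.

B: And in terms of bonding?

A: A convention comes in here: charges are IAO charges and bond orders are Wiberg bond orders in the IAO basis, at B3LYP-D3(BJ)/def2-SVP. The calculation finds C8-C6 with a bond order of 0.19 at the transition state, and C8-C6 stands at 13% of its change in bond order. Around the ring stand C6-C4 with a bond order of 1.70, C3-C4 with a bond order of 1.16 and C3-N5 with a bond order of 1.46.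

B: Does the path have any inner structure?

A: Along the path the bonds change in one stage. The blind forecast that the transition state would be early holds: the saddle point is early.

B: What of the charges on the two carbons that join?

A: The chain begins with C8 with a charge of -0.07 e at the reactant end of the path and C6 with a charge of 0.03 e. The saddle point shows C8 with a charge of -0.01 e at the transition state and C6 with a charge of 0.02 e.

B: Now the energies. Under which convention?

A: For these, what follows is electronic energy at M06-2X/def2-TZVP on geometries from B3LYP-D3(BJ)/def2-SVP in the gas phase wherever nothing else is named, with each barrier counted from the minimum at the reactant end of the path. The ring closure comes with a reaction energy of -68.9 kcal/mol in electronic energy between the minima at the two ends of the path at M06-2X/def2-TZVP//B3LYP-D3(BJ)/def2-SVP in the gas phase.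

B: How high is the climb?

A: The computed path has a 5.7 kcal/mol barrier in electronic energy above the minimum at the reactant end of the path at M06-2X/def2-TZVP//B3LYP-D3(BJ)/def2-SVP in the gas phase. Regarding this height, the blind forecast of 10.0 kcal/mol for the barrier in electronic energy above the minimum at the reactant end of the path at M06-2X/def2-TZVP//B3LYP-D3(BJ)/def2-SVP in the gas phase lies 4.3 kcal/mol over the calculated value.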